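On seeing `C[C:9](=[O:4])C[N:3](O)[C:2](N)=O` and `C[C@:9]1([O:4][C:2](N)=O)C[N:3]1O`, the forecaster thought of an acyl group walking from nitrogen to oxygen while a small ring closes. The structures themselves say what must happen. N3 carries a hydroxyl group and the carbamoyl carbon C2, and one methylene group links it to the ketone carbon C9. In the product a new bond N3-C9 forms and closes a three-membered ring. C2-O4 forms as well, N3-C2 breaks, and C9-O4 drops to a single bond. The labelled reaction is `C[C:9](C[N:3](O)[C:2](N)=O)=[O:4]>>C[C@:9]1([O:4][C:2](N)=O)C[N:3]1O`.

What would this cost? The forecaster reasoned that a four-centre acyl transfer is poorly set up for orbital overlap. It expected O4 to have to reach C2 while N3 reaches C9 inside the closing ring. The forecaster argued that the conjugation between the lone pair on N3 and the carbamoyl carbonyl would be given up. It also expected the gas phase to offer no help to a polarised saddle point, and on all this it based its guess for the barrier.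

Where on the way would the saddle point lie? The forecaster reasoned that the small ring of the product should make the step cost energy overall. From that it expected a transition state looking like the product, with the ring largely made and the acyl group mostly moved over to O4.

What would the two bonds at nitrogen look like there? The forecaster expected the bond from N3 to C2 to be stretched beyond its amide length. It expected the bond from N3 to C9 to be already fairly short.

Now to the optimised saddle point, where the reacting atoms N3, C9, O4 and C2 form a ring of four atoms. It carries a single imaginary frequency of 366i cm-1, and C2-O4 makes up 84% of the stretching of the three forming and breaking bonds in the imaginary mode.

The ring-closing bond is taken up at once. The geometry has N3-C9 measuring 1.50 Å at the transition state, against N3-C9 measuring 1.46 Å at the product end of the path. The blind forecast of 1.80 Å for N3-C9 at the transition state is 0.30 Å longer than the calculated value.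

Next is the bond that has to be given up. The path begins with N3-C2 measuring 1.39 Å at the reactant end of the path, and the saddle point has N3-C2 measuring 1.63 Å at the transition state. On this length, the forecast of 1.95 Å for N3-C2 is 0.32 Å longer than the calculated value.

The third partner is the bond from oxygen to the carbamoyl carbon. The computed structure shows C2-O4 measuring 1.84 Å, and the path closes with C2-O4 measuring 1.37 Å at the product end of the path.

How far has each bond come? A word on terms is needed here: by bond order is meant the Wiberg bond order in the IAO basis, by charge the IAO charge, at B3LYP-D3(BJ)/def2-SVP. By that count N3-C9 has covered 83% of the way to its product bond order at the transition state, while C2-O4 has covered 42% of the way to its product bond order. N3-C2 has covered 42% of the way to its product bond order. As for the sequence, along the path N3-C9 changes before C2-O4, and along the path N3-C2 lags behind N3-C9. On average the three forming and breaking bonds stand at 56% of their change in bond order at the transition state. The blind forecast that the transition state would be late does not hold: the saddle point is central.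

How high is the climb? The convention comes with the question: energies are given in electronic energy at ωB97M-V/def2-TZVP//B3LYP-D3(BJ)/def2-SVP in the gas phase, unless something else is named, and a barrier is counted from the minimum at the reactant end of the path. The two ends of the path are separated by a reaction energy in electronic energy between the minima at the two ends of the path at ωB97M-V/def2-TZVP//B3LYP-D3(BJ)/def2-SVP in the gas phase that comes to 18.2 kcal/mol. For the saddle point the calculation finds a 60.6 kcal/mol barrier in electronic energy above the minimum at the reactant end of the path at ωB97M-V/def2-TZVP//B3LYP-D3(BJ)/def2-SVP in the gas phase. The blind forecast of 50.0 kcal/mol for the barrier in electronic energy above the minimum at the reactant end of the path at ωB97M-V/def2-TZVP//B3LYP-D3(BJ)/def2-SVP in the gas phase lies 10.6 kcal/mol under the calculated value.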